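In `Fc1cc(F)cc([C:1]2=[CH:8][C@@H:6]3O[C@H:4]2[CH:3]=[CH:5]3)c1>>Fc1cc(F)cc(-[c:1]2[cH:8][cH:6]o[cH:4]2)c1.[CH:5]#[CH:3]`, what becomes of the bonds C6-C5, C4-C3, C6-C8, C1-C4, C3-C5 and C8-C1?

The step drawn here, read from left to right, is a retro-Diels-Alder loss of an alkyne from a 7-oxanorbornadiene to a furan.

The reactant is a bicycle with two bridgehead carbons, C4 and C6, each bearing one hydrogen. Three bridges link them: the oxygen atom; the two-carbon bridge of C1 and C8, joined by a double bond; and the two-carbon bridge of C3 and C5, joined by a second double bond. C4 is bonded to C1 and C3, C6 is bonded to C8 and C5, and both bridgeheads are bonded to the oxygen. C1 bears the difluorophenyl group, whose two fluorine atoms both stand meta to the ring carbon attached to C1. C8, C3 and C5 each bear one hydrogen.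

Two bonds break: C6-C5 and C4-C3. Both are single bonds from a bridgehead to the unsubstituted bridge, and breaking them detaches C3 and C5 from the bicycle as one fragment. C3-C5 rises to a triple bond, and each of its carbons keeps its hydrogen: this fragment is acetylene, the second product. In the remaining part, C1-C4 rises to a double bond, C6-C8 rises to a double bond, and C8-C1 drops to a single bond. No bond forms between atoms that were unbonded in the reactant: everything made here is a change of order. The oxygen keeps its bonds to C4 and C6. What is new in the product is the five-membered furan ring of one oxygen and four carbons, in which C4, C6 and C8 each bear one hydrogen and C1 bears the difluorophenyl group.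

In this class one molecule passes through the saddle point; level, geometries and harmonic frequencies: B3LYP-D3(BJ)/def2-SVP; an ideal gas, 298.15 K, 1 atm; barriers count from the reactant at its lowest located minimum.

From electronic to Gibbs free energy a barrier adds three changes: zero-point energy, thermal enthalpy, and entropy times minus the temperature.

A correction of -3.7 kcal/mol leads from 36.8 kcal/mol in electronic energy to 33.1 kcal/mol in free energy.

One molecule keeps its translation and nearly all its rotation: the entropy term alone comes to -1.1 kcal/mol.

196 reactions of the class are counted: their median correction is -3.8 kcal/mol, and four of five run from -4.4 kcal/mol to -3.0 kcal/mol; here it lies inside that range.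

Taking 3.8 kcal/mol off the electronic barrier of each of these reactions gave the one in free energy to within 0.8 kcal/mol in at least four cases in five: the margin to keep.

What the median correction gives here, 33.0 kcal/mol, misses the computed 33.1 kcal/mol by 0.1 kcal/mol: inside the margin.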